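The question: in `C[N-:9][N+:7]#[C:1]C(F)(F)F.C[C:4](C=O)=[CH2:5]>>C[N:9]1[N:7]=[C:1](C(F)(F)F)[C@@:4](C)(C=O)[CH2:5]1`, which bonds are made and changed, and how high is the barrier of this step?

Two bonds have to be made, C1-C4 and N9-C5. No bond has to break outright: C1-N7 drops to a double bond and C4-C5 drops to a single bond.

Read from the structures, the left-hand reactant holds a three-atom unit, N9, N7 and C1. N9 carries a methyl group and a formal negative charge, N7 carries a formal positive charge and is triple-bonded to C1, and C1 carries the trifluoromethyl group. The ends of this unit are N9 and C1, and these are the atoms that take the new bonds. The other reactant is an unsaturated aldehyde: C4 carries a methyl group and a formyl group and is double-bonded to C5, a methylene end.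

Two pairings of these ends are possible, and the reaction as drawn takes one of them: C1 joins the substituted carbon C4, and N9 joins the methylene carbon C5. Joining both pairs closes a ring of five atoms, N9, N7, C1, C4 and C5, in the product `C[N:9]1[CH2:5][C@:4](C)(C=O)[C:1](C(F)(F)F)=[N:7]1`. In that ring N7 is double-bonded to C1, and C5 is a methylene group bonded to N9 and C4. Both formal charges are gone, so the product is neutral as drawn. C4 now has four carbon neighbours, C1, C5, the methyl carbon and the formyl carbon, and it is a stereocentre, drawn in one configuration.

Both new bonds belong to the same step. In the calculated transition state the formyl group is s-cis to the reacting C4-C5 double bond, and at this saddle point the reacting atoms form a ring of five atoms. What remains is the height of the barrier.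

Each number in a solvent rests on single points at the gas-phase geometries, in electronic energy at B3LYP-D3(BJ)/def2-SVP, and is set against the gas phase; the barrier is counted from the complex of the two partners; up to 0.5 kcal/mol counts as about the same. For this step the calculation finds a barrier of 7.0 kcal/mol in the gas phase. With the conductor-like model, acetonitrile lowers the barrier by 0.8 kcal/mol; toluene lowers it by 0.5 kcal/mol: the second counts as about the same as in the gas phase. With SMD, acetonitrile lowers the barrier by 0.9 kcal/mol; toluene lowers it by 0.7 kcal/mol. Which of the two continuum models is used, the conductor-like one or SMD, moves the barrier by no more than 0.5 kcal/mol for either solvent. The formyl group stays on C4 and the trifluoromethyl group stays on C1 from reactant to product. The charges are IAO charges. The labelled atoms are N9, N7 and C1 of the three-atom unit and C4 and C5 of the aldehyde's carbon-carbon double bond; at them C1-C4 and N9-C5 form, C1-N7 drops to a double bond and C4-C5 drops to a single bond. The labelled atoms bear 0.18 e less charge, whatever its sign, at the transition state than at the reactant end of the path. In every 100 steps computed alike whose labelled atoms bear over 0.10 e less charge, signs aside, at the transition state, acetonitrile in the conductor-like model lowers the barrier in 31, raises it in 33 and leaves it about the same in 36: this step belongs to the 31 with the lower barrier; in SMD acetonitrile lowers this step's barrier.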